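`O=C1CC[N+:1](=[CH2:5])[N-:2]1.COC[CH:3]=[CH2:4]>>COC[C@H:3]1[CH2:5][N:1]2CCC(=O)[N:2]2[CH2:4]1`

`O=C1CC[N+:1](=[CH2:5])[N-:2]1.C[CH:3]=[CH2:4]>>C[C@@H:3]1[CH2:5][N:1]2CCC(=O)[N:2]2[CH2:4]1`

The pair shown is made of two reactions of a single class: each time, from left to right as drawn, a 1,3-dipolar cycloaddition of an azomethine imine to an alkene.

The methoxymethyl member and the methyl member share one left-hand molecule: a five-membered ring of N1, N2, a carbonyl carbon and two methylene carbons. N1 carries the positive charge and a double bond out of the ring to the methylene carbon C5. N2, its ring neighbour, carries the negative charge and is bonded to the carbonyl carbon. The second molecule on the left is an alkene with C3 and C4 joined by the double bond; C4 is its methylene end, and C3 holds one hydrogen and the group that varies. The right-hand side of each member is a single uncharged molecule. C5-C3 and N2-C4 are new bonds, C5-N1 drops to a single bond, and C3-C4 drops to a single bond. That gives a second five-membered ring of C3, C5, N1, N2 and C4, sharing the N1-N2 bond with the original ring. The one group changed is the one on C3: methoxymethyl in one member, methyl in the other. On both sides it sits directly on C3, an atom whose bonds change. The methoxymethyl group is attached through its methylene carbon, and its oxygen is one atom away from C3.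

Structures are not part of the comparison: reactants and products are those optimised at B3LYP-D3(BJ)/def2-SVP for both levels; reaction energies are ranked with their signs, the more negative being the lower, and not ranked at 1.0 kcal/mol or less apart; for both members the reaction energy is taken between the separate, relaxed molecules of the two sides, right-hand side less left-hand side; only the level changes; the reaction energies stay electronic and in the gas phase.

At B3LYP-D3(BJ)/def2-SVP the reaction energy of the methoxymethyl member is -44.6 kcal/mol and that of the methyl member -42.2 kcal/mol; the two differ by 2.4 kcal/mol, with the methoxymethyl member the lower.

At B3LYP-D3(BJ)/def2-TZVP, -36.0 kcal/mol is computed as the reaction energy of the methoxymethyl member, -33.9 kcal/mol as that of the methyl member: a difference of 2.1 kcal/mol, and the methoxymethyl member lies lower.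

Run the methyl member's reaction forwards and the methoxymethyl member's backwards, on paper: the energy of that exchange is the methyl member's reaction energy less the methoxymethyl member's.

The methoxymethyl member's reaction energy shifts by +8.6 kcal/mol between B3LYP-D3(BJ)/def2-SVP and B3LYP-D3(BJ)/def2-TZVP; the methyl member's shifts by +8.3 kcal/mol: the difference goes from +2.4 kcal/mol to +2.1 kcal/mol, a change of 0.3 kcal/mol.

For 288 counted pairs from 303 reactions of the class, the median shift of a reaction energy is 8.8 kcal/mol in size, the median change of a difference 0.5 kcal/mol; eight in ten differences change by 1.1 kcal/mol or less; 200 pairs can be ranked at B3LYP-D3(BJ)/def2-SVP, and at B3LYP-D3(BJ)/def2-TZVP the ranking is unchanged in 179, reversed in none and lost, as too close, in 21; this pair was itself counted for the class.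

On a further pair from this class, the difference at B3LYP-D3(BJ)/def2-TZVP can be put equal to the one at B3LYP-D3(BJ)/def2-SVP, a rule that is off by 1.1 kcal/mol or less eight times out of ten; the lower member stays the lower in 179 of 200 pairs that can be ranked; single reaction energies are shifted at least twice as much, 8.8 kcal/mol against 0.5 kcal/mol in the median; the 1.1 kcal/mol reflects how the differences scatter, not how accurate either level is.

This pair's own difference changes by 0.3 kcal/mol between the two settings, within the rule's 1.1 kcal/mol; at B3LYP-D3(BJ)/def2-SVP as at B3LYP-D3(BJ)/def2-TZVP, the lower reaction energy belongs to the methoxymethyl member.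

How often such an estimate holds was counted on some computed cases of the class; for further cases it may hold less often.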